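Bonds to make and break sit between the labelled atoms of `CO[C:3](=[O:5])[N-:8][N+:4]#[C:2]c1ccccc1F>>CO[c:3]1[o:5][c:2](-c2ccccc2F)[n:4][n:8]1`, with C2-O5 the new one, and no bond is gone outright as drawn. The step drawn here, read from left to right, is a ring closure of an N-acyl nitrile imine to a 1,3,4-oxadiazole. The ring closes through the carbonyl oxygen of the alkoxycarbonyl group on nitrogen, not through that group's alkoxy oxygen. On the left stands an open chain with a methoxy group on C3. C3 carries a double bond to O5 and a single bond to N8, N8 is joined to N4, and N4 carries a triple bond to C2. C2 also bears an ortho-fluorophenyl group. The formal charges sit on neighbouring atoms: minus on N8, plus on N4. On the right stands the neutral oxadiazole, with no formal charge on any atom. Its ring is five-membered, with the two nitrogens adjacent. C3-O5 drops to a single bond, which places O5 in the ring between C3 and C2. N8-C3 rises to a double bond. C2-N4, triple on the left, is a double bond on the right. In the ring, N4 is bonded to C2 and N8 to C3, and each of the two carbons carries its substituent outside the ring. Nothing enters or leaves, and the two sides are isomers. Both levels are run on one set of geometries, from B3LYP-D3(BJ)/def2-SVP; reaction energies are differences between the reactant and the product, each at its lowest located minimum; electronic energies in the gas phase are used throughout. For this step the calculation gives a reaction energy of -19.6 kcal/mol at B3LYP/def2-SVP and of -20.6 kcal/mol at B3LYP-D3(BJ)/def2-SVP: the reaction energy shifts by -1.0 kcal/mol. Over 134 counted steps of this class, the same change of level shifts the reaction energy by -0.9 kcal/mol in the median, by -1.0 kcal/mol to -0.5 kcal/mol in eight of ten; this step, one of those counted, lies at the lower end of that span. For a further step in this class, its reaction energy at B3LYP/def2-SVP less 0.9 kcal/mol stands for the one at B3LYP-D3(BJ)/def2-SVP, with a margin of 0.4 kcal/mol, that span's farthest reach from its median; such a margin covers the move from one level to the other and says nothing of the error left at the second. Applied to this step, the rule turns -19.6 kcal/mol into -20.5 kcal/mol (less 0.9 kcal/mol), against -20.6 kcal/mol at B3LYP-D3(BJ)/def2-SVP, 0.1 kcal/mol away, inside the margin. This step's reaction energy is better taken from ωB97M-V/def2-TZVP, which on the same geometries gives -29.6 kcal/mol.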